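Note to self, start with what sits at the reacting atoms, as drawn: `C[CH2:4][OH:8].C/[N:1]=[CH:3]/c1ccncc1>>C[CH:4]=[O:8].C[NH:1][CH2:3]c1ccncc1`. As drawn, from left to right, this step is an uncatalysed transfer of two hydrogens from an alcohol to an imine. The alcohol is ethanol, `C[CH2:4][OH:8]`: C4 carries a methyl group, the oxygen O8, the hydrogen H4 and one further hydrogen, and O8 carries H8. The imine is `C/[N:1]=[CH:3]/c1ccncc1`: N1 has a methyl group and is double-bonded to C3, and C3 has a hydrogen and a pyridine ring, attached para to the ring nitrogen. H4 passes from C4 to C3: H4-C4 breaks and H4-C3 forms. H8 passes from O8 to N1: O8-H8 breaks and H8-N1 forms. C4-O8 rises to a double bond. The product on the alcohol side is acetaldehyde, `C[CH:4]=[O:8]`. C3-N1 drops to a single bond. The product on the imine side is the amine `C[NH:1][CH2:3]c1ccncc1`, where C3 is a methylene carbon between the ring and N1, and N1 holds the methyl group and the former H8. Nothing was optimised in a solvent model: the gas-phase geometries are kept, and the energy in such a model is computed on them as they are; a barrier is counted from the separated molecules; the level is B3LYP-D3(BJ)/def2-SVP throughout, and the kind of energy is electronic. From the gas phase to a conductor-like polarizable continuum model of acetonitrile this step's barrier goes from 19.7 kcal/mol to 20.6 kcal/mol; the shift with the change of medium is +0.9 kcal/mol. Taking the 167 counted steps of the class together, the barrier shifts by a median of +1.3 kcal/mol, in eight of ten steps by +0.6 kcal/mol to +1.9 kcal/mol; this step, itself counted, lies within that span. When a further step of the class is taken up, its barrier in the gas phase plus 1.3 kcal/mol stands for the one in the conductor-like model of acetonitrile, the margin being 0.7 kcal/mol, the farthest that the span runs from its median; that margin is on the change of medium alone; with 0.7 kcal/mol of margin on 1.3 kcal/mol, eight cases of ten share the sign of the shift, while its size runs from +0.6 kcal/mol to +1.9 kcal/mol. Carried out on this step, the rule gives 19.7 kcal/mol plus 1.3 kcal/mol, that is 21.0 kcal/mol, beside 20.6 kcal/mol computed in the conductor-like model of acetonitrile, so that 0.4 kcal/mol lies between the two, inside the margin; the barrier in the gas phase, left as it is, lies 0.9 kcal/mol from the value computed in the conductor-like model of acetonitrile. With the geometries unchanged, a better level, ωB97M-V/def2-TZVP, gives this step a gas-phase barrier of 29.9 kcal/mol.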